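In `O=C(C(F)(F)F)[C:3]#[N+:5][S-:8].C1CC[C:1](=[O:9])C1>>O=C(C(F)(F)F)[C:3]1=[N:5][S:8][C:1]2(CCCC2)[O:9]1`, two bonds have to be made, C3-O9 and S8-C1, and the drawing shows no bond that breaks outright. Of the bonds already present, O9-C1 drops to a single bond, and C3-N5, triple in the drawing of `O=C([C:3]#[N+:5][S-:8])C(F)(F)F`, is double in that of `O=C([C:3]1=[N:5][S:8][C:1]2(CCCC2)[O:9]1)C(F)(F)F`. As drawn, from left to right, this step is a 1,3-dipolar cycloaddition of a nitrile sulfide to a carbonyl group. The three-atom chain C3, N5, S8 offers its two ends to the carbonyl group of `[O:9]=[C:1]1CCCC1`: C3 takes the oxygen O9, and S8 takes the carbon C1. The formal charges drawn on N5 and S8 are gone in the product. The product contains a new five-membered ring that shares one carbon with the five-membered carbocycle of the ketone.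

How high is the saddle point between these structures, and is "the barrier" one number or several? How far does the figure move when the same geometries are taken to another level of theory, and how far when a continuum of solvent is added? This case can speak only to what was varied in it: the level and the solvent.

To fix the terms, the level is ωB97M-V/def2-TZVP//B3LYP-D3(BJ)/def2-SVP in the gas phase and the energies are given in electronic energy, unless something else is named; a barrier is counted from the separated molecules. The calculation finds a barrier of 6.8 kcal/mol in electronic energy above the separated molecules at ωB97M-V/def2-TZVP//B3LYP-D3(BJ)/def2-SVP in the gas phase for this saddle point.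

The level of theory comes next. Keeping the structures of the saddle point and of the minima on both sides as B3LYP-D3(BJ)/def2-SVP gave them, the barrier in electronic energy above the separated molecules in the gas phase is 4.1 kcal/mol at B3LYP-D3(BJ)/def2-SVP, 7.5 kcal/mol at M06-2X/6-311+G(d,p), 9.1 kcal/mol at M06-2X/def2-TZVP, 7.0 kcal/mol at PBE0-D3(BJ)/def2-TZVP and 6.8 kcal/mol at ωB97M-V/def2-TZVP. Taken one at a time, in electronic energy in the gas phase, the change from B3LYP-D3(BJ)/def2-SVP to M06-2X/6-311+G(d,p)//B3LYP-D3(BJ)/def2-SVP raises the barrier, counted from the separated molecules, by 3.4 kcal/mol. In the same way, in electronic energy in the gas phase, the change from B3LYP-D3(BJ)/def2-SVP to M06-2X/def2-TZVP//B3LYP-D3(BJ)/def2-SVP raises the barrier, counted from the separated molecules, by 5.0 kcal/mol. Likewise, in electronic energy in the gas phase, the change from B3LYP-D3(BJ)/def2-SVP to PBE0-D3(BJ)/def2-TZVP//B3LYP-D3(BJ)/def2-SVP raises the barrier, counted from the separated molecules, by 2.9 kcal/mol.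

For acetonitrile, going from the gas phase to a conductor-like polarizable continuum model of acetonitrile at B3LYP-D3(BJ)/def2-SVP, in electronic energy, raises the barrier, counted from the separated molecules, by 1.4 kcal/mol, and going from the gas phase to the SMD (solvation model based on density) continuum model of acetonitrile at B3LYP-D3(BJ)/def2-SVP, in electronic energy, raises the barrier, counted from the separated molecules, by 1.7 kcal/mol. For toluene, going from the gas phase to a conductor-like polarizable continuum model of toluene at B3LYP-D3(BJ)/def2-SVP, in electronic energy, moves the barrier, counted from the separated molecules, by 0.8 kcal/mol, which counts as about the same, and going from the gas phase to the SMD (solvation model based on density) continuum model of toluene at B3LYP-D3(BJ)/def2-SVP, in electronic energy, raises the barrier, counted from the separated molecules, by 2.1 kcal/mol.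

Where the step leads is the remaining question. The step shows a -18.2 kcal/mol reaction energy in electronic energy between the minima at the two ends of the path at B3LYP-D3(BJ)/def2-SVP in the gas phase. The same step carries a -29.5 kcal/mol reaction energy in electronic energy between the minima at the two ends of the path at ωB97M-V/def2-TZVP//B3LYP-D3(BJ)/def2-SVP in the gas phase.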